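`CC[c:3]1o[cH:1][cH:6][cH:8]1.C[N:4]=[O:5]`

Two molecules, one change. I look at the group on C3 of the furan ring: ethyl in `CC[c:3]1[cH:8][cH:6][cH:1]o1`, methoxy in `COc1ccco1`. The other reactant is `C[N:4]=[O:5]` in both, and the two reactions differ in nothing else.

Now the bonds. Two bonds form: C1-N4 and C3-O5. N4-O5 drops to a single bond and C6-C8 rises to a double bond, while C1-C6 and C8-C3 drop to single bonds. C3 and C1 both sit beside the ring oxygen. So the varied group stands directly on a reacting atom, one that gains a bond, and the other carbon that gains a bond lies across the ring oxygen from it.

What does this one change do to the barrier? Does it touch the new bond at C3, the new bond at C1, or both? What happens to the charges on the reacting atoms, and to the end of the step?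

I fix my convention: energies are given in electronic energy at ωB97M-V/def2-TZVP//B3LYP-D3(BJ)/def2-SVP in the gas phase, unless something else is named, and a barrier is counted from the separated molecules. In the calculation, from the ethyl member to the methoxy member the barrier in electronic energy above the separated molecules at ωB97M-V/def2-TZVP//B3LYP-D3(BJ)/def2-SVP in the gas phase goes down by 4.8 kcal/mol, from 16.2 kcal/mol to 11.4 kcal/mol.

I turn to the two transition states and fix the scale for bonds and atoms: bond orders are Wiberg bond orders in the IAO basis and charges are IAO charges, at B3LYP-D3(BJ)/def2-SVP. The group stands on C3. The bond to ask about now is C3-O5. How far has it come in each member? The computed structures settle it: the share of its change in bond order that C3-O5 has made at the transition state of the ethyl member, 36%, is larger than that at the transition state of the methoxy member, 23%. Then the other new bond, C1-N4. Here I find that the share of its change in bond order that C1-N4 has made at the transition state of the methoxy member, 67%, is smaller than that at the transition state of the ethyl member, 74%. Which bond is further along inside each member? At the transition state of the ethyl member, C1-N4 is further along than C3-O5, and at the transition state of the methoxy member, C1-N4 is further along than C3-O5.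

Now the charges. C3 carries the group, so I begin on that atom. In the optimised structures, the charge on C3 at the transition state of the ethyl member, 0.30 e, is more negative than that at the transition state of the methoxy member, 0.46 e. I move to the oxygen that is bonding to it, where the charge on O5 at the transition state of the methoxy member, -0.45 e, is more negative than that at the transition state of the ethyl member, -0.41 e. At the nitrogen end, the charge on N4 at the transition state of the ethyl member, 0.00 e, and that at the transition state of the methoxy member, 0.00 e, are about the same.

Where do the two saddle points stand on the path? The transition state is central in both members.

Now the end of the step. For the two products, the reaction energy in electronic energy between the separate, relaxed molecules of the two sides at ωB97M-V/def2-TZVP//B3LYP-D3(BJ)/def2-SVP in the gas phase for the ethyl member, -9.5 kcal/mol, is higher than that for the methoxy member, -13.9 kcal/mol. Another pair of barriers remains to set side by side: the barrier in electronic energy above the separated molecules at B3LYP-D3(BJ)/def2-SVP in the gas phase for the methoxy member, 4.8 kcal/mol, is lower than that for the ethyl member, 11.1 kcal/mol.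

Does the barrier go along with the share of C3-O5 here?

In this pair the lower barrier in electronic energy above the separated molecules at ωB97M-V/def2-TZVP//B3LYP-D3(BJ)/def2-SVP in the gas phase goes with the smaller share of its change in bond order that C3-O5 has made at the transition state.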